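Note to self, for rereading later. The forecaster could see the drawn reaction, `C1CC[S:1]CC1.COC(=O)[CH2:5][Br:7]>>COC(=O)[CH2:5][S+:1]1CCCCC1.[Br-:7]`, with the two bonds that change marked, plus the level and the medium. It could see no number of the calculation. So everything it had to go on lies in the drawing, and that is where I start too.

As drawn, from left to right, this step is a bimolecular alkylation of a sulfide by an alkyl halide to a sulfonium salt.

Partner A is `C1CC[S:1]CC1`, which bears S1, and partner B is `COC(=O)[CH2:5][Br:7]`, which bears C5 and Br7.

Partner A is a saturated six-membered ring. S1 is its one heteroatom and carries no charge as drawn. In partner B, C5 is a methylene carbon that stands between the ester group and Br7. On the right-hand side S1 bears a formal positive charge and has three bonds to carbon, and Br7 stands alone as the bromide anion. Two neutral molecules go in and a pair of ions comes out. S1-C5 forms and C5-Br7 breaks.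

Now the reasoning from those structures. The forecaster reasoned that S1 would attack C5 from the side opposite Br7. The forecaster argued that the ester carbonyl next to C5 should activate this backside attack. It reasoned that a primary carbon should offer an open approach. The forecaster thought bromide a good leaving group and expected the soft ring sulfur to suit it. The ring should only slightly raise the cost of pyramidalizing toward a sulfonium. A polar continuum should stabilise the charge separation as it grows. The forecaster concluded that this was the best case for the reaction type. It expected a barrier typical of such a case in a polar medium. The forecaster reasoned that a long carbon-sulfur bond would leave S1-C5 stretched well beyond its final length at the transition state. C5-Br7 should be elongated from its normal value. The forecaster judged that the transition state should be central, with the halogen still not far removed.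

Now the calculation, and geometry comes before any energy. Take the new bond, and take its finished length as the reference. The calculation has S1-C5 at 1.83 Å at the product end of the path. The optimised transition state has S1-C5 at 2.45 Å at the transition state. The forecast of 2.50 Å for S1-C5 came out 0.05 Å too long, which counts as a hit.

Then the bond that goes. It starts from C5-Br7 at 1.98 Å at the reactant end of the path and reaches C5-Br7 at 2.49 Å at the transition state. The forecast of 2.40 Å for C5-Br7 came out 0.09 Å too short, which counts as a hit.

Lengths alone leave open how far each change has gone, so bond orders are the next thing to look at. By bond order is meant the Wiberg bond order in the IAO basis, by charge the IAO charge, at B3LYP-D3(BJ)/ma-def2-SVP (with p functions on hydrogen). The computed structure carries a bond order of 0.39 for S1-C5 at the transition state and a bond order of 0.45 for C5-Br7. How far have the two bonds come? S1-C5 has made 40% of its change in bond order. C5-Br7 has made 54% of its change in bond order. On average the two forming and breaking bonds stand at 47% of their change in bond order. The blind forecast that the transition state would be central holds: this is a central transition state. The path has a single stage.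

On the charge side, partner A has given up 0.40 e of charge at the transition state, and partner B has taken up 0.40 e of charge at the transition state.

Energies are the remaining business, and the convention needs fixing before any of them. What follows is electronic energy at ωB97M-V/def2-TZVP on geometries from B3LYP-D3(BJ)/ma-def2-SVP (with p functions on hydrogen) in a conductor-like polarizable continuum model of acetonitrile wherever nothing else is named, with each barrier counted from the complex of the two partners; the geometries were optimised in that medium too.

What does it cost each partner to take on its shape at the top of the path? The electronic distortion energy of partner A at B3LYP-D3(BJ)/ma-def2-SVP (with p functions on hydrogen) in a conductor-like polarizable continuum model of acetonitrile, 0.3 kcal/mol, is smaller than that of partner B, 23.1 kcal/mol. Against those stands an electronic interaction energy of -16.9 kcal/mol between the two distorted partners at the transition state at B3LYP-D3(BJ)/ma-def2-SVP (with p functions on hydrogen) in a conductor-like polarizable continuum model of acetonitrile.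

And the two ends of the path? Between them lies a -7.2 kcal/mol reaction energy in electronic energy between the minima at the two ends of the path at ωB97M-V/def2-TZVP//B3LYP-D3(BJ)/ma-def2-SVP (with p functions on hydrogen) in a conductor-like polarizable continuum model of acetonitrile.

The surroundings come next. Going from the gas phase to a conductor-like polarizable continuum model of acetonitrile at B3LYP-D3(BJ)/ma-def2-SVP (with p functions on hydrogen), both on the geometries optimised in a conductor-like polarizable continuum model of acetonitrile, in electronic energy, lowers the barrier, counted from the separated molecules, by 6.0 kcal/mol. For the other two media, going from the gas phase to a conductor-like polarizable continuum model of dichloromethane at B3LYP-D3(BJ)/ma-def2-SVP (with p functions on hydrogen), both on the geometries optimised in a conductor-like polarizable continuum model of acetonitrile, in electronic energy, lowers the barrier, counted from the separated molecules, by 5.3 kcal/mol, and going from the gas phase to a conductor-like polarizable continuum model of water at B3LYP-D3(BJ)/ma-def2-SVP (with p functions on hydrogen), both on the geometries optimised in a conductor-like polarizable continuum model of acetonitrile, in electronic energy, lowers the barrier, counted from the separated molecules, by 6.2 kcal/mol.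

The one question left is how high the climb is. Keeping the structures of the saddle point and of the minima on both sides as B3LYP-D3(BJ)/ma-def2-SVP (with p functions on hydrogen) gave them, the barrier in electronic energy above the complex of the two partners in a conductor-like polarizable continuum model of acetonitrile is 11.8 kcal/mol at B3LYP-D3(BJ)/ma-def2-SVP (with p functions on hydrogen), 11.4 kcal/mol at B3LYP-D3(BJ)/def2-TZVP, 17.7 kcal/mol at M06-2X/def2-TZVP, 19.0 kcal/mol at ωB97X-D/def2-TZVP and 18.7 kcal/mol at ωB97M-V/def2-TZVP. The blind forecast of 15.0 kcal/mol for the barrier in electronic energy above the complex of the two partners at ωB97M-V/def2-TZVP//B3LYP-D3(BJ)/ma-def2-SVP (with p functions on hydrogen) in a conductor-like polarizable continuum model of acetonitrile came out 3.7 kcal/mol too low.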